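Notes on one change. Both members use the same dienophile, `N#C/[CH:5]=[CH:2]/Cl`, with a cyano group on C5 and a chlorine on C2. The diene differs: `[CH2:7]=[CH:4]/[CH:6]=[CH:1]\C#N` in the cyano member, `[CH2:7]=[CH:4]/[CH:6]=[CH:1]\OC` in the methoxy member. The group that varies stands on C1, an atom that gains a bond. The other diene end, C7, is a bare methylene end. C1-C2 and C7-C5 form, C4-C6 rises to a double bond, C7-C4, C6-C1 and C5-C2 drop to single bonds, and the product holds a six-membered ring.

The forecaster reasoned that the methoxy group would push electron density into the diene through the oxygen lone pairs. It expected that diene to meet an electron-poor dienophile and to gain from charge transfer between the two at the transition state. With the cyano group on C1 the diene should itself be electron-poor, and the forecaster reasoned that two electron-deficient partners would then have to combine with weak charge transfer. The forecaster expected the methoxy member to have the lower barrier, and it expected a clear gap between the two.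

Barriers are counted from the separated molecules; unless something else is named they are given in electronic energy, in the gas phase, at ωB97M-V/def2-TZVP//B3LYP-D3(BJ)/def2-SVP. The members are compared by their endo transition states, and the exo ones are left out. On the ordering of the two barriers, the blind forecast that the methoxy member would have the lower barrier holds: the barrier in electronic energy above the separated molecules at ωB97M-V/def2-TZVP//B3LYP-D3(BJ)/def2-SVP in the gas phase for the methoxy member, 24.7 kcal/mol, is lower than that for the cyano member, 26.3 kcal/mol. The blind forecast of 4.0 kcal/mol for the gap by which the methoxy member would lie below the other, both barriers taken in electronic energy above the separated molecules at ωB97M-V/def2-TZVP//B3LYP-D3(BJ)/def2-SVP in the gas phase, came out 2.4 kcal/mol too large. Written from the cyano side, the barrier in electronic energy above the separated molecules at ωB97M-V/def2-TZVP//B3LYP-D3(BJ)/def2-SVP in the gas phase of the cyano member lies 1.6 kcal/mol above that of the methoxy member.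

Now the transition states. The charges are IAO charges and the bond orders are of Wiberg's kind, in the IAO basis, at B3LYP-D3(BJ)/def2-SVP. The transition state is early in both members. On the two new bonds, and on the cyano-bearing carbon, the two members are about the same in the share of its change in bond order that C7-C5 has made, the share of its change in bond order that C1-C2 has made and the charge on C5, all at the transition state.

C1 is the atom to ask about now, the carbon that bears the varied group. At that carbon, the charge on C1 at the transition state of the cyano member, -0.19 e, is more negative than that at the transition state of the methoxy member, 0.09 e. C2 is its bonding partner, the carbon with the chlorine. There, the charge on C2 at the transition state of the cyano member, -0.13 e, is more positive than that at the transition state of the methoxy member, -0.17 e. C7 is the other diene end, the one that bonds to C5. For this carbon, the charge on C7 at the transition state of the methoxy member, -0.25 e, is more negative than that at the transition state of the cyano member, -0.22 e.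

Then where the step ends, with the ring closed in each member: the reaction energy in electronic energy between the separate, relaxed molecules of the two sides at ωB97M-V/def2-TZVP//B3LYP-D3(BJ)/def2-SVP in the gas phase for the cyano member, -42.7 kcal/mol, is higher than that for the methoxy member, -44.9 kcal/mol. Another pair of barriers to keep beside these: the barrier in electronic energy above the separated molecules at B3LYP-D3(BJ)/def2-SVP in the gas phase for the methoxy member, 18.4 kcal/mol, is lower than that for the cyano member, 20.1 kcal/mol.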